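Read the groups off the drawing: `Br[C:7]([CH:4]=[CH2:1])=[CH2:9].C/[N:2]=[CH:8]/C1OCCO1>>C[N:2]1[CH2:1][CH:4]=[C:7](Br)[CH2:9][C@H:8]1C1OCCO1`. In the first molecule C7 carries the bromine. It stands between C9, a methylene end, and C4, which is doubly bonded to the second methylene end, C1. In the partner N2 carries a methyl group, and C8 carries a ring of five atoms with two oxygens, attached at the carbon between them.

Which bonds must change? C9-C8 forms and C1-N2 forms, and these two new bonds close a six-membered ring in the product. C8-N2 drops to a single bond, as do C9-C7 and C4-C1, while C7-C4 rises to a double bond. The bromine stays on C7.

The step drawn here, read from left to right, is a hetero-Diels-Alder reaction of a diene with a heterodienophile.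

Where do the structures of the path come from? The saddle point and the minima on both sides were optimised at B3LYP-D3(BJ)/def2-SVP in gas phase, and every other level here is a single point on those geometries. At the saddle point the reacting atoms form a ring of six atoms, and the shape is endo.

What does each other level do to the barrier, and how high is the barrier at each? What follows is electronic energy at B3LYP-D3(BJ)/def2-SVP in the gas phase, with each barrier counted from the separated molecules, wherever nothing else is named.

Start with the shifts. The first single point brings a new basis set: with B3LYP-D3(BJ)/def2-SVP as the reference, B3LYP/6-31G(d)//B3LYP-D3(BJ)/def2-SVP gives a barrier, counted from the separated molecules, that is 13.0 kcal/mol higher, in electronic energy in the gas phase (this shift includes the effect of dropping the dispersion correction). The next level shares that basis set with a different method, and here with B3LYP-D3(BJ)/def2-SVP as the reference, M06-2X/6-31G(d)//B3LYP-D3(BJ)/def2-SVP gives a barrier, counted from the separated molecules, that is 2.0 kcal/mol higher, in electronic energy in the gas phase.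

The remaining three levels share another basis set. For the one that keeps the method of the geometry, with B3LYP-D3(BJ)/def2-SVP as the reference, B3LYP-D3(BJ)/def2-TZVP//B3LYP-D3(BJ)/def2-SVP gives a barrier, counted from the separated molecules, that is 5.9 kcal/mol higher, in electronic energy in the gas phase. Turning to the next of the three, with B3LYP-D3(BJ)/def2-SVP as the reference, ωB97X-D/def2-TZVP//B3LYP-D3(BJ)/def2-SVP gives a barrier, counted from the separated molecules, that is 9.2 kcal/mol higher, in electronic energy in the gas phase. For the last of them, with B3LYP-D3(BJ)/def2-SVP as the reference, ωB97M-V/def2-TZVP//B3LYP-D3(BJ)/def2-SVP gives a barrier, counted from the separated molecules, that is 7.8 kcal/mol higher, in electronic energy in the gas phase.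

How high, then, is the saddle point at each level? The geometry's own level computes a barrier of 16.8 kcal/mol above the separated molecules, in electronic energy at B3LYP-D3(BJ)/def2-SVP in the gas phase. The first single point comes out with a barrier of 29.8 kcal/mol above the separated molecules, in electronic energy at B3LYP/6-31G(d)//B3LYP-D3(BJ)/def2-SVP in the gas phase. The second has a barrier of 18.8 kcal/mol above the separated molecules, in electronic energy at M06-2X/6-31G(d)//B3LYP-D3(BJ)/def2-SVP in the gas phase. The third arrives at a barrier of 22.7 kcal/mol above the separated molecules, in electronic energy at B3LYP-D3(BJ)/def2-TZVP//B3LYP-D3(BJ)/def2-SVP in the gas phase. The fourth yields a barrier of 26.0 kcal/mol above the separated molecules, in electronic energy at ωB97X-D/def2-TZVP//B3LYP-D3(BJ)/def2-SVP in the gas phase. The fifth ends with a barrier of 24.6 kcal/mol above the separated molecules, in electronic energy at ωB97M-V/def2-TZVP//B3LYP-D3(BJ)/def2-SVP in the gas phase.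

What separates the two sides of the reaction, taking the levels in the same order? The geometry's own level computes a reaction energy of -38.8 kcal/mol between the separate, relaxed molecules of the two sides, in electronic energy at B3LYP-D3(BJ)/def2-SVP in the gas phase. The first single point comes out with a reaction energy of -27.8 kcal/mol between the separate, relaxed molecules of the two sides, in electronic energy at B3LYP/6-31G(d)//B3LYP-D3(BJ)/def2-SVP in the gas phase. The second has a reaction energy of -43.9 kcal/mol between the separate, relaxed molecules of the two sides, in electronic energy at M06-2X/6-31G(d)//B3LYP-D3(BJ)/def2-SVP in the gas phase. The third arrives at a reaction energy of -28.8 kcal/mol between the separate, relaxed molecules of the two sides, in electronic energy at B3LYP-D3(BJ)/def2-TZVP//B3LYP-D3(BJ)/def2-SVP in the gas phase. The fourth yields a reaction energy of -36.9 kcal/mol between the separate, relaxed molecules of the two sides, in electronic energy at ωB97X-D/def2-TZVP//B3LYP-D3(BJ)/def2-SVP in the gas phase. The fifth ends with a reaction energy of -37.3 kcal/mol between the separate, relaxed molecules of the two sides, in electronic energy at ωB97M-V/def2-TZVP//B3LYP-D3(BJ)/def2-SVP in the gas phase.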